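The bonds to make and break, by their labels, in `CC[C@H:5]([OH:3])[CH3:4]>>CC[CH:5]=[O:3].[CH4:4]`: C4-H3 has to be made, while O3-H3 and C5-C4 have to be broken. Steps of two public data sets, computed anew, with the same pattern of forming, breaking and order-changing bonds between the same elements make up its class.

The starting molecule is a neutral secondary alcohol, `CC[C@@H:5]([CH3:4])[OH:3]`, with an open carbon chain and no ring. Its reacting centre is C5, a stereocentre as drawn, which carries the hydroxyl oxygen O3, the methyl carbon C4, an ethyl group and one hydrogen. O3 carries H3 and is otherwise bonded to C5 alone. C4 carries three hydrogens beside its bond to C5. The ethyl group and the hydrogen on C5 take no part in the bond changes as drawn. The equation holds no second starting molecule, no charge, no metal and no added acid or base: one neutral molecule goes in and two neutral molecules come out.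

In this step H3 passes from O3 to C4, and C5-C4 breaks in the same step. Two bonds break and one forms, and C5-O3 rises to a double bond. At the saddle point the reacting atoms form a ring of four atoms: C5, O3, H3 and C4.

The products are propanal, `CC[CH:5]=[O:3]`, and methane, `[CH4:4]`. What is new in propanal is the double bond between C5 and O3: C5 now bears that oxygen, the ethyl group and its hydrogen, and is no longer a stereocentre. What is new in methane is C4-H3.

The geometries come from B3LYP-D3(BJ)/def2-SVP; the barriers, electronic energies in the gas phase, count from the minimum at the reactant end of the path. Between M06-2X/def2-TZVP and ωB97M-V/def2-TZVP this step's barrier moves by -0.1 kcal/mol: from 88.5 kcal/mol to 88.4 kcal/mol. The class's own record, 194 steps computed alike: a median move of -0.3 kcal/mol, eight of ten from -1.2 kcal/mol to 0.0 kcal/mol: this step lies inside that span. Between M06-2X/def2-TZVP and ωB97M-V/def2-TZVP the class's median move is small, -0.3 kcal/mol: on a next step of this class computed alike it is the allowance that counts: 0.9 kcal/mol around the barrier at M06-2X/def2-TZVP with the median added, as in eight of ten or more of these steps. For this step too the sum came within the allowance: 88.2 kcal/mol, 0.2 kcal/mol from its barrier at ωB97M-V/def2-TZVP; taken as it is, the barrier at M06-2X/def2-TZVP misses that at ωB97M-V/def2-TZVP by 0.1 kcal/mol; this step is itself among the 194 steps counted.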